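`COC(OC)[C:9]1=[C:5](C(F)(F)F)[C@@H:4]2CC[C@H:3]1[C:7]2=[O:8]>>COC(OC)[C:9]1=[CH:3]CC[CH:4]=[C:5]1C(F)(F)F.[C-:7]#[O+:8]`

`CC(=O)OC[C:9]1=[C:5](C(F)(F)F)[C@H:4]2CC[C@@H:3]1[C:7]2=[O:8]>>CC(=O)OC[C:9]1=[CH:3]CC[CH:4]=[C:5]1C(F)(F)F.[C-:7]#[O+:8]`

Taken from left to right as drawn, each of the two reactions is a cheletropic loss of carbon monoxide from a cyclic ketone to a diene.

One swap between the two structures: the group on C9. The dimethoxymethyl member has a dimethoxymethyl group there, a carbon bearing two methoxy groups; the acetoxymethyl member has an acetoxymethyl group there, a methylene carbon bonded to the oxygen of an acetoxy group.

Left-hand side of each member: one molecule, a bridged bicyclic ketone. C7, the carbonyl carbon with O8 on it, is the one-atom bridge between C3 and C4, and a double bond joins C5 and C9. Right-hand side of each member: two molecules, the ring diene carrying the C9 group and carbon monoxide, made up of C7 and O8.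

The bond changes are the same for both members. Two bonds break, C4-C7 and C3-C7, so C7 ends up bonded to O8 alone. C4-C5 rises to a double bond, C9-C3 rises to a double bond, and C5-C9 drops to a single bond. C7-O8 is drawn double on the left and triple on the right.

The swapped group sits directly on C9, an atom at one end of both C9-C3 and C5-C9, and next to C3, one end of the broken C3-C7. On the left C9 is the double-bond partner of C5; on the right it is the double-bond partner of C3.

Lower means more negative or less positive, and a lower member is named only where the two differ by more than 1.0 kcal/mol; the reaction energies compared come from the single level B3LYP-D3(BJ)/def2-SVP, for the gas phase; neither kind of energy has structures of its own: structures and harmonic frequencies are those of B3LYP-D3(BJ)/def2-SVP; a reaction energy is, for both members, the difference between the separate, relaxed molecules of the two sides, left-hand side subtracted from right-hand side; the conditions behind a free energy are an ideal gas at 1 atm for each molecule, and 298.15 K; two product molecules have more free motion than the one reactant had, and only the free energy counts that gain of entropy.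

In electronic energy the reaction energy of the dimethoxymethyl member is 11.1 kcal/mol and that of the acetoxymethyl member 12.3 kcal/mol: the dimethoxymethyl member is lower in reaction energy by 1.2 kcal/mol.

In free energy the dimethoxymethyl member shows a reaction energy of -2.2 kcal/mol, the acetoxymethyl member one of -3.0 kcal/mol: a difference of 0.8 kcal/mol, too close to call.

The difference, the acetoxymethyl member's reaction energy less the dimethoxymethyl member's, is what a formal exchange would cost or give: the acetoxymethyl member's reaction forwards together with the dimethoxymethyl member's backwards.

On going from electronic energy to free energy the reaction energy of the dimethoxymethyl member shifts by -13.3 kcal/mol, the one of the acetoxymethyl member by -15.3 kcal/mol; that takes the difference from +1.2 kcal/mol to -0.8 kcal/mol: a change of 2.0 kcal/mol.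

Within the class (320 counted pairs from 264 reactions), 0.3 kcal/mol is the median size of a difference's change, 14.8 kcal/mol that of a reaction energy's shift; in eight pairs out of ten the change is 0.7 kcal/mol or less; ranking is possible in electronic energy for 192 pairs: in free energy the ranking comes out the same in 163, opposite in none, too close to call in 29; this pair is one of the pairs counted for the class.

If a pair is a new one of this class, take the difference as it stands in electronic energy and use that value in free energy: eight pairs out of ten stay within 0.7 kcal/mol; the lower member stays the lower in 163 of 192 pairs that can be ranked; one reaction energy alone shifts by 14.8 kcal/mol in the median, at least double the 0.3 kcal/mol of a difference; the counts compare one setting with the other and give no verdict on the harmonic treatment.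

Held against that rule, this pair's difference changes by 2.0 kcal/mol, outside the rule's 0.7 kcal/mol; in electronic energy the lower reaction energy belongs to the dimethoxymethyl member; in free energy the call is too close.

How often such an estimate holds was counted on some computed cases of the class; for further cases it may hold less often.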